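Where on its path does the saddle point of the step `O=[C:5]1[CH2:8][CH2:4][N:7]1C1CCC1>>O=[C:5]=[N:7]C1CCC1.[CH2:8]=[CH2:4]` lie, and where does that place this step among the steps of its class?

C5 carries a carbonyl oxygen, which stays on C5 on both sides of the arrow. N7 carries a cyclobutyl group, joined through one ring carbon, and this group also stays on N7 on both sides. C8 and C4 are methylene carbons, each with two hydrogens and no other substituent; C8 stands next to the carbonyl carbon C5, and C4 stands next to N7. The ring carbons of the cyclobutyl group carry no labels, and their bonds stay as drawn. The reactant `O=[C:5]1[CH2:8][CH2:4][N:7]1C1CCC1` is a beta-lactam. Its lactam ring has four atoms, in the sequence C5, C8, C4, N7, and N7 is bonded to C5. N7 thus has three bonds to carbon: to C5, to C4 and to the cyclobutyl group. The cyclobutyl ring has four carbons as well.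

The step drawn here, read from left to right, is a [2+2] cycloreversion of a beta-lactam to an alkene and an isocyanate.

Setting the two sides against each other gives the changes. Two bonds break, C8-C5 and C4-N7, and these two ring bonds share no atom. C8-C5 joins a methylene carbon to the carbonyl carbon, while C4-N7 joins the other methylene carbon to the nitrogen. No bond forms between atoms that were unbonded: the two ring bonds that remain are the ones that change order. C8-C4 rises to a double bond, and the two methylene carbons leave as ethene, `[CH2:8]=[CH2:4]`. N7-C5 rises to a double bond, and C5 ends with two double bonds, one to the oxygen and one to N7, in the cyclobutyl isocyanate `O=C=NC1CCC1`. One molecule goes in and two come out. C8 and C4 keep their two hydrogens each, methylene carbons in the lactam and methylene ends in ethene.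

A bond's progress is the share made of its change in Wiberg bond order from end to end of the path; the energies, electronic, in the gas phase, at B3LYP-D3(BJ)/def2-SVP, count from the minimum at the reactant end of the path. The step has a barrier of 58.1 kcal/mol and a reaction energy of +14.4 kcal/mol. At the saddle point C8-C5 measures 1.94 Å (bond order 0.42) and C4-N7 measures 2.22 Å (bond order 0.23). The 34 steps of its class, computed alike, have a median of 66% for how far the two breaking bonds have come at the saddle point, and eight of ten lie between 55% and 66%; here it is 66% on the mean: this step lies at the upper edge of that span. Up to a reaction energy of +13.8 kcal/mol, their median, these steps make up the less uphill half, with saddle points at a median of 62%; the other half at 66%: in this class the two halves do not part clearly; this step is of the more uphill half. The 87 classes computed alike, cut in three by their median reaction energies: in the most downhill third (-107.9 kcal/mol to -31.5 kcal/mol) the classes' saddle points lie at a median of 27%, in the middle third at 39%, in the third at the uphill end (-9.5 kcal/mol to +39.7 kcal/mol) at 51%; this step's class, at +13.8 kcal/mol, is of the last third; for related steps textbooks know this direction, the more downhill the earlier the saddle point, as the Hammond postulate. Of every 100 steps of this step's class 0 have the bond in C8-C5's place further along at the saddle point, 94 the one in C4-N7's place, and in 6 the two are level or no call can be made; in this step C4-N7 is the further along.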